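What barrier does this step have, and how much of that number depends on the way it is calculated?

Let us begin with what the drawing shows, `C[N:1](C)[CH2:6][NH:5][CH:4](C)C>>C[N:1](C)[CH:4](C)C.[NH:5]=[CH2:6]`: N1 carries two methyl groups, N5 carries one hydrogen, C6 is a methylene carbon bonded to both nitrogens, and C4, bonded to N5, carries two methyl groups and one hydrogen. The class of this step gathers steps that start from one molecule, drawn from a public data set and recomputed alike, in each of which, as here, a carbon-nitrogen bond forms, two carbon-nitrogen bonds break and a carbon-nitrogen single bond becomes a double bond. Membership goes by the changing bonds and by which of them share an atom, not by what else the molecule bears; the largest member has 10 non-hydrogen atoms.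

The reactant, `C[CH:4](C)[NH:5][CH2:6][N:1](C)C`, is a single open-chain molecule in which one methylene carbon links a tertiary amine nitrogen, N1, to a secondary amine nitrogen, N5. C4 is the central carbon of an isopropyl group. Four bonds change among these four atoms. C4-N5 breaks, and the isopropyl group is lost from N5. C6-N1 breaks, which parts the dimethylamino group from the methylene carbon. C4-N1 forms as the new bond to N1, and C6-N5 rises to a double bond. At the saddle point C4, N1, C6 and N5 stand in a ring of four atoms. The step yields two molecules: `C[CH:4](C)[N:1](C)C`, whose N1 now bears the isopropyl group, and `[CH2:6]=[NH:5]`, with two hydrogens on C6 and one on N5.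

Both barriers are electronic energies in the gas phase, counted from the minimum at the reactant end of the path, on geometries from B3LYP-D3(BJ)/def2-SVP. The barrier of this step: 87.7 kcal/mol at M06-2X/def2-TZVP; 86.3 kcal/mol at ωB97M-V/def2-TZVP; the move, -1.4 kcal/mol. The 162 steps of its class computed alike show -1.2 kcal/mol in the median for that change, eight of ten between -1.9 kcal/mol and -0.5 kcal/mol: this step lies inside that span. For a next step of this class computed alike, add the class's median to its barrier at M06-2X/def2-TZVP and allow 0.7 kcal/mol either way for the barrier at ωB97M-V/def2-TZVP: the sum lay that near in eight of ten or more of the steps counted. With nothing added this step's barriers at M06-2X/def2-TZVP and at ωB97M-V/def2-TZVP lie 1.4 kcal/mol apart; adding the median gives 86.5 kcal/mol and leaves 0.2 kcal/mol: within the allowance. This step belongs to the 162 steps counted.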